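`CO[C:5]([C:4](C)=[CH2:6])=[CH2:1].c1coc([CH:3]=[O:8])n1`

How high is the barrier of this step, and how far does that number differ from one level of theory to another?

Start with the structures. One partner carries a methoxy group on C5 and a methyl group on C4, and each of these two carbons bears a methylene end by a double bond: C1 on C5, C6 on C4. In the other partner, C3 and O8 make up an aldehyde group, and C3 stands on the ring carbon between the oxygen and the nitrogen of a five-membered ring. The reaction as drawn is `CO[C:5]([C:4](C)=[CH2:6])=[CH2:1].c1coc([CH:3]=[O:8])n1>>CO[C:5]1=[C:4](C)[CH2:6][C@@H:3](c2ncco2)[O:8][CH2:1]1`.

As drawn, from left to right, this step is a hetero-Diels-Alder reaction of a diene with a heterodienophile.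

Two bonds form, C6-C3 and C1-O8. C4-C5 rises to a double bond. C6-C4 drops to a single bond, C5-C1 drops to a single bond, and C3-O8 drops to a single bond. The drawn product has a six-membered ring of C5, C4, C6, C3, O8 and C1, with the methoxy group still on C5, the methyl group on C4 and the five-membered ring on C3.

At the saddle point the reacting atoms form a ring of six atoms, and the shape is endo. That saddle point and the minima on both sides were optimised at B3LYP-D3(BJ)/def2-SVP, and every other level here is a single point on those geometries. What is open? How high is the barrier at the geometry's own level, what does each other level do to it, and what becomes of the reaction energy?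

First the convention: the level is B3LYP-D3(BJ)/def2-SVP in the gas phase, the energies are given in electronic energy and a barrier is counted from the separated molecules, unless something else is named.

Take the shifts before the barriers, going through the levels by name. Stay first with the functional of the geometry's own level, on another basis set. With B3LYP-D3(BJ)/def2-SVP as the reference, B3LYP/6-31G(d)//B3LYP-D3(BJ)/def2-SVP gives a barrier, counted from the separated molecules, that is 8.5 kcal/mol higher, in electronic energy in the gas phase (this shift includes the effect of dropping the dispersion correction). Next comes a different functional on a different basis set. With B3LYP-D3(BJ)/def2-SVP as the reference, PBE0-D3(BJ)/def2-TZVP//B3LYP-D3(BJ)/def2-SVP moves the barrier, counted from the separated molecules, by no more than 0.7 kcal/mol, in electronic energy in the gas phase: the two values count as about the same. Two levels then share a third functional, and the first of them uses the basis set of the geometry's own level. With B3LYP-D3(BJ)/def2-SVP as the reference, ωB97X-D/def2-SVP//B3LYP-D3(BJ)/def2-SVP gives a barrier, counted from the separated molecules, that is 2.9 kcal/mol higher, in electronic energy in the gas phase. The second of them has another basis set. With B3LYP-D3(BJ)/def2-SVP as the reference, ωB97X-D/6-311+G(d,p)//B3LYP-D3(BJ)/def2-SVP gives a barrier, counted from the separated molecules, that is 4.7 kcal/mol higher, in electronic energy in the gas phase.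

Now the barriers themselves, in the same order. The calculation puts the reference at a barrier of 18.9 kcal/mol in electronic energy above the separated molecules at B3LYP-D3(BJ)/def2-SVP in the gas phase. The first single point gives a barrier of 27.4 kcal/mol in electronic energy above the separated molecules at B3LYP/6-31G(d)//B3LYP-D3(BJ)/def2-SVP in the gas phase. Next stands a barrier of 19.6 kcal/mol in electronic energy above the separated molecules at PBE0-D3(BJ)/def2-TZVP//B3LYP-D3(BJ)/def2-SVP in the gas phase. Then comes a barrier of 21.8 kcal/mol in electronic energy above the separated molecules at ωB97X-D/def2-SVP//B3LYP-D3(BJ)/def2-SVP in the gas phase. The series closes with a barrier of 23.6 kcal/mol in electronic energy above the separated molecules at ωB97X-D/6-311+G(d,p)//B3LYP-D3(BJ)/def2-SVP in the gas phase.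

Now the reaction energies, level by level, in that order again. The reference is a -23.1 kcal/mol reaction energy in electronic energy between the separate, relaxed molecules of the two sides at B3LYP-D3(BJ)/def2-SVP in the gas phase. The first single point gives a -15.8 kcal/mol reaction energy in electronic energy between the separate, relaxed molecules of the two sides at B3LYP/6-31G(d)//B3LYP-D3(BJ)/def2-SVP in the gas phase. Next stands a -25.9 kcal/mol reaction energy in electronic energy between the separate, relaxed molecules of the two sides at PBE0-D3(BJ)/def2-TZVP//B3LYP-D3(BJ)/def2-SVP in the gas phase. Then comes a -29.3 kcal/mol reaction energy in electronic energy between the separate, relaxed molecules of the two sides at ωB97X-D/def2-SVP//B3LYP-D3(BJ)/def2-SVP in the gas phase. The series closes with a -23.6 kcal/mol reaction energy in electronic energy between the separate, relaxed molecules of the two sides at ωB97X-D/6-311+G(d,p)//B3LYP-D3(BJ)/def2-SVP in the gas phase.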